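`[CH:6]#[N+:2][CH2-:4].c1coc([C:1]#[CH:3])c1>>c1coc([C:1]2=[CH:3][CH2:4][N:2]=[CH:6]2)c1`

`O=[N+]([O-])c1ccc([C:6]#[N+:2][CH2-:4])cc1.c1coc([C:1]#[CH:3])c1>>O=[N+]([O-])c1ccc([C:6]2=[N:2][CH2:4][CH:3]=[C:1]2c2ccco2)cc1`

Each of the two reactions drawn here, read from left to right, is a 1,3-dipolar cycloaddition of a nitrile ylide to an alkyne.

What stays the same in both reactions is the alkyne partner and the three-atom chain of the ylide. The alkyne is a furan ring that carries an ethynyl group on the carbon next to the ring oxygen: C1 is the alkyne carbon bonded to the furan, and C3 is the terminal alkyne carbon, which bears a hydrogen. The ylide chain runs C6, N2, C4, drawn with a triple bond from C6 to N2, a formal positive charge on N2 and a formal negative charge on the methylene carbon C4. Two bonds form, C6-C1 and C4-C3, and no bond is drawn as breaking. C1-C3, a triple bond in the alkyne, is drawn as a double bond in the product, and the carbon-nitrogen triple bond of the ylide also appears there as a double bond. The one group that differs stands on C6: the hydrogen member has a hydrogen atom there, and the 4-nitrophenyl member has a benzene ring bonded through one ring carbon, with a nitro group para to C6. C6 gains a bond, which places the changed group directly on a reacting atom. Each product is neutral and holds a new five-membered ring of four carbons and one nitrogen. That ring runs C1, C3, C4, N2, C6, with the furan ring on C1, the member's group on C6 and a methylene carbon at C4.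

Both media use one set of geometries, optimised in the gas phase; the two barriers have the same kind of zero: the separated molecules; electronic energy and the level B3LYP-D3(BJ)/def2-SVP apply to every barrier here; which barrier is the lower is said only for gaps over 1.0 kcal/mol. In the gas phase the calculation gives 5.0 kcal/mol for the hydrogen member and 2.1 kcal/mol for the 4-nitrophenyl member: the two lie 2.9 kcal/mol apart, and the 4-nitrophenyl member has the lower barrier. The hydrogen member comes to a barrier of 6.0 kcal/mol in a conductor-like polarizable continuum model of toluene, the 4-nitrophenyl member to one of 3.0 kcal/mol; the 4-nitrophenyl member's is the lower by 3.0 kcal/mol. Between the gas phase and the conductor-like model of toluene the two barriers move by +1.0 kcal/mol (the hydrogen member) and +0.9 kcal/mol (the 4-nitrophenyl member); taken as the 4-nitrophenyl member's barrier less the hydrogen member's, the gap is -2.9 kcal/mol in the gas phase and -3.0 kcal/mol in the conductor-like model of toluene, a move of 0.1 kcal/mol. Across 242 counted pairs of 245 reactions in this class, by size, the median move is 1.0 kcal/mol for a barrier and 0.2 kcal/mol for a gap, and eight gaps of ten move by 0.5 kcal/mol or less; of the 167 pairs whose gap is called in the gas phase, the order in the conductor-like model of toluene is the same in 159, the reverse in none and too close to call in 8; this pair is one of those counted. For a further pair of this class, carry the gap over from the gas phase to the conductor-like model of toluene unchanged and allow 0.5 kcal/mol, which covers eight cases of ten; a single barrier is another matter: its median move, 1.0 kcal/mol, is at least twice the gap's, 0.2 kcal/mol; what is counted is what the change of medium does to a pair's gap, not the error of the continuum model. The gap of this pair moves by 0.1 kcal/mol, which lies within the 0.5 kcal/mol that covers eight cases of ten; the order of the two holds, with the 4-nitrophenyl member the lower in the gas phase as in the conductor-like model of toluene.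

How often such an estimate holds was counted on some computed cases of the class; for further cases it may hold less often.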